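Student: What changes between the two sides of `[CH2:7]=[S+:1][O-:3].CO/[CH:6]=[CH:8]/C=O>>CO[C@@H:6]1[O:3][S:1][CH2:7][C@H:8]1C=O`, and what figure do we put on that change?

Tutor: Two bonds have to be made, C7-C8 and O3-C6, and no atom parts from another. C7-S1 drops to a single bond, and C8-C6 drops to a single bond.

As drawn, from left to right, this step is a 1,3-dipolar cycloaddition of a sulfine (a thiocarbonyl oxide) to an alkene.

The left side holds two molecules. The sulfine `[CH2:7]=[S+:1][O-:3]` has a methylene end, C7, double-bonded to S1; S1 bears a formal positive charge, and O3, bonded to it, bears a formal negative charge. The alkene `CO/[CH:6]=[CH:8]/C=O` has its double bond between C6, which bears a methoxy group, and C8, which bears a formyl group, and these two groups are drawn trans. The right side holds one molecule, `CO[C@@H:6]1[O:3][S:1][CH2:7][C@H:8]1C=O`, a ring of five atoms with no formal charges; C6 and C8 are stereocentres as drawn.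

A single level serves throughout, B3LYP-D3(BJ)/def2-SVP in the gas phase, for geometries and harmonic frequencies too; throughout this class two molecules become one; both reaction energies are taken between the separate, relaxed molecules of the two sides, the reactant side's energy being taken off the product side's; each species counts as an ideal gas at 1 atm, 298.15 K. The correction of this step is +16.7 kcal/mol: its reaction energy is -42.1 kcal/mol in electronic energy and -25.4 kcal/mol in free energy. The entropy term alone comes to +13.6 kcal/mol: the product is one molecule where two moved and turned freely, and that motion is now vibration; the remaining +3.1 kcal/mol of the correction comes from zero-point energy and thermal enthalpy. Over 22,021 computed steps of every class in which two molecules become one (up to 28 non-hydrogen atoms), around a median of +18.1 kcal/mol, four in five of the corrections lie from +16.1 kcal/mol to +19.7 kcal/mol; so a step of no known class is estimated by its electronic reaction energy plus 18.1 kcal/mol, with 2.0 kcal/mol as the margin. That margin comes from the classes counted, most of them cycloadditions, and does not hold for every class: many steps that join two molecules add only about 15 kcal/mol. In this class by itself 512 steps are counted: a median correction of +18.6 kcal/mol, with four in five from +17.7 kcal/mol to +19.7 kcal/mol; this step lies under that range. On a further step of the class the estimate of the reaction energy in free energy is its electronic reaction energy plus 18.6 kcal/mol, give or take 1.1 kcal/mol (how far that range reaches from its median); the two margins come from how far the corrections scatter; the error of the level itself is in neither. Worked on this step, the rule by the count of molecules gives -24.0 kcal/mol; computed: -25.4 kcal/mol; 1.4 kcal/mol apart, inside the count's margin of 2.0 kcal/mol. The class's rule on this step: -42.1 kcal/mol plus 18.6 kcal/mol gives -23.5 kcal/mol, 1.9 kcal/mol from the computed -25.4 kcal/mol, outside the class's margin of 1.1 kcal/mol; the nearer estimate is the coarser one. The def2-SVP basis is too small for the bonds of oxidised sulfur. B3LYP-D3(BJ)/def2-SVP puts this step's electronic reaction energy too low: on the same geometries ωB97M-V/def2-TZVP gives -33.9 kcal/mol.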